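The ether `[CH2:5]=[CH:3][CH2:4][O:6][C:7](=[CH2:9])C1CCC1` carries a cyclobutyl group on C7, the carbon that also holds O6 and, through a double bond, the terminal methylene carbon C9. This cyclobutyl group is a saturated ring of four carbons, attached through a single bond. On the other side of O6 stands an allyl chain: the methylene carbon C4 is bonded to O6 and to the methine carbon C3, and C3 is joined by a double bond to the terminal methylene carbon C5. The chain carries no substituent, and C9 carries only hydrogens. With labels, the reactant reads `C1CC([C:7]([O:6][CH2:4][CH:3]=[CH2:5])=[CH2:9])C1`. The reacting atoms run in an open chain from C9 through C7, O6, C4 and C3 to C5, and the two ends of this chain are both methylene carbons. In the reaction, C9-C5 forms, a new carbon-carbon bond between those two ends, and O6-C4 breaks, which detaches the allyl unit from oxygen. C7-O6 rises to a double bond, and C9-C7 drops to a single bond. On the allyl side, C4-C3 rises to a double bond, and C3-C5 drops to a single bond. At the transition state, the reacting atoms form a ring of six atoms in a boat shape. The product `C=CCCC(=O)C1CCC1`, labelled `C1CC([C:7](=[O:6])[CH2:9][CH2:5][CH:3]=[CH2:4])C1`, is a ketone. Its carbonyl carbon C7 still bears the cyclobutyl group, and O6, once the ether oxygen, is now the carbonyl oxygen. Also on C7 stands an unbranched chain of four carbons, running through C9, C5 and C3 to C4. The former ether carbon C4 is now the terminal methylene carbon of the alkene. For this reaction's class there is a card, counted over 45 reactions that we computed ourselves; as drawn, each is a Claisen-type [3,3]-sigmatropic rearrangement of an allyl vinyl or allyl aryl ether, sulfide or amine, and each has a path that joins its two ends; all of them are computed here along the path that passes through a boat-shaped saddle point, and start from an allyl vinyl ether with at most one group, at position 2. A barrier counts from the minimum at the reactant end of the path; all energies are electronic, at ωB97M-V/def2-TZVP//B3LYP-D3(BJ)/def2-SVP in the gas phase. The card's barriers have a median of 33.2 kcal/mol; eight of ten lie between 26.7 kcal/mol and 35.8 kcal/mol. How far such an estimate carries, the members show: left out in turn and given the median of the others, they are missed by 2.0 kcal/mol on the mean; for 62% of them the estimate lies within two kcal/mol. For this reaction the estimate, the median of the other members, is 33.1 kcal/mol. Calculated, the barrier is 36.5 kcal/mol. Among the card's barriers this one lies over the upper end of the span that holds eight of ten. At 3.4 kcal/mol too low, the estimate's miss is larger than the card's mean error of 2.0 kcal/mol. At the saddle point, C9-C5 measures 2.39 Å to 2.53 Å in eight of ten of the card's reactions, 2.40 Å by the card's estimate and 2.38 Å in the calculation; O6-C4 measures 1.92 Å to 1.97 Å in eight of ten of the card's reactions, 1.94 Å by the card's estimate and 1.93 Å in the calculation. The saddle point is central, judged by how far the bond changes have come.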